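Here is what has to be made and broken, atom by labelled atom: `CC(=O)[N-:8][N+:6](C)=[CH2:7].CNC(=O)[CH:5]=[CH2:2]>>CNC(=O)[C@@H:5]1[CH2:7][N:6](C)[N:8](C(C)=O)[CH2:2]1`. As drawn, from left to right, this step is a 1,3-dipolar cycloaddition of an azomethine imine to an alkene.

The two bonds to make are C7-C5 and N8-C2. Nothing has to be broken outright, but two double bonds give up their second bond: C7-N6 drops to a single bond, and C5-C2 drops to a single bond.

Take the partners one at a time. One molecule, `[CH2:7]=[N+:6](C)[N-:8]C(C)=O`, is a short chain built on two nitrogens. N6 carries the formal positive charge, a methyl group and the double bond to C7, and C7 is a bare methylene end with two hydrogens. N8 is joined to N6 by a single bond, carries the formal negative charge and bears an acetyl group, with no hydrogen of its own. The two charges sit on neighbouring atoms, and the molecule as a whole is neutral.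

The other molecule, `[CH2:2]=[CH:5]C(=O)NC`, is a small alkene with an amide on one end. C2 is its methylene end, with two hydrogens and nothing else. C5 carries one hydrogen and the carbonyl carbon of the amide, whose nitrogen bears a methyl group and one hydrogen.

The new bonds join the methylene end C7 to the amide-bearing carbon C5, and N8 to the methylene end C2. The product is a saturated five-membered ring of C5, C7, N6, N8 and C2, with the two nitrogens bonded to each other and both formal charges gone. C5 is now a stereocentre, drawn as one configuration, and holds the amide on the ring.

Geometries from B3LYP-D3(BJ)/def2-SVP; on them electronic energies in the gas phase, barriers from the separated molecules. This step's numbers are for its exo transition state. 3.1 kcal/mol at B3LYP-D3(BJ)/def2-SVP, 8.4 kcal/mol at ωB97M-V/def2-TZVP: this step's barrier moves by +5.3 kcal/mol between the two. The 95 steps of its class computed alike show +5.7 kcal/mol in the median for that change, eight of ten between +5.0 kcal/mol and +7.1 kcal/mol: this step lies inside that span. For a next step of this class computed alike: add the class's median to the barrier at B3LYP-D3(BJ)/def2-SVP and allow for 1.4 kcal/mol: in eight of ten or more of these steps the sum lay that near the barrier at ωB97M-V/def2-TZVP. On this step itself 3.1 kcal/mol with the median added gives 8.8 kcal/mol, 0.4 kcal/mol from the 8.4 kcal/mol at ωB97M-V/def2-TZVP: within that allowance; with nothing added the two barriers lie 5.3 kcal/mol apart; this step is one of the 95 steps counted.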